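Two bonds have to be made and one broken in `Brc1ccc([C:3]#[CH:4])cc1.C[S:7][OH:5]>>C[S@@:7]([C:3](c1ccc(Br)cc1)=[CH2:4])=[O:5]`: C4-H5 and C3-S7 form, and O5-H5 breaks. The step drawn here, read from left to right, is a syn addition of a sulfenic acid to an alkyne over five centres, giving the vinyl sulfoxide.

What does each partner bring? In `[CH:4]#[C:3]c1ccc(Br)cc1`, C3 and C4 are the two carbons of a terminal triple bond. C4 bears one hydrogen, and C3 bears a benzene ring with bromine at the position opposite C3. In `C[S:7][OH:5]`, S7 bears a methyl group and O5, and O5 bears H5.

Which alkyne carbon takes which atom? S7 goes to C3, the carbon with the ring, and H5 goes to C4, the terminal carbon.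

What is new in `[CH2:4]=[C:3](c1ccc(Br)cc1)[S@:7](C)=[O:5]`? C4 and C3 are now joined by a double bond. C3 bears S7 beside the ring, and C4 bears two hydrogens, one of them the former H5. S7 now has three neighbours, the methyl group, C3 and O5, and it is drawn as a stereocentre. O5 carries no hydrogen and is the sulfoxide oxygen, now joined to S7 by a double bond.

Gas phase, electronic energies, barriers from the separated molecules; the geometries come from B3LYP-D3(BJ)/def2-SVP. +6.2 kcal/mol: by so much this step's barrier moves from B3LYP-D3(BJ)/def2-SVP, 6.3 kcal/mol, to ωB97M-V/def2-TZVP, 12.5 kcal/mol. The median move among 338 steps of its class computed alike is +6.1 kcal/mol; eight of ten of those steps lie between +5.4 kcal/mol and +6.8 kcal/mol: this step lies inside that span. The ωB97M-V/def2-TZVP barrier of a next step computed alike is estimated from its B3LYP-D3(BJ)/def2-SVP barrier by adding the class's median, and 0.7 kcal/mol is the allowance: in the class itself that held for eight of ten or more of the steps. Before anything is added, this step's two barriers stand 6.2 kcal/mol apart; the class's median added gives a sum of 12.4 kcal/mol, 0.1 kcal/mol away: within the allowance. This step is itself among the 338 steps counted.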